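Let us begin where the forecaster began. It had the structures and the list of bonds that change, and it had no number from the calculation in front of it. Here is the step on the board: `C[Se@:9](=[O:3])[C@:5]1(CC#N)CCCCC[CH2:1]1>>C[Se:9][OH:3].N#CC[C:5]1=[CH:1]CCCCC1`. As drawn, from left to right, this step is a selenoxide syn elimination.

Read the left side with us. Se9 is bonded to a methyl group and to O3, and it is attached to C5. C5 is a carbon of a seven-membered ring, it bears a cyanomethyl group, and it has no hydrogen. C1 is its neighbour in the ring, and H1 is bonded to C1. Across the arrow, H1-O3 forms, H1-C1 breaks and C5-Se9 breaks. C1-C5 rises to a double bond, and Se9-O3 drops to a single bond. Counted around, H1, C1, C5, Se9 and O3 make a ring of five atoms at the transition state.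

What can a chemist make of this with no computer at hand? The forecaster reasoned that a carbon-selenium bond on a tertiary carbon would be weak. The forecaster thought the flexible seven-membered ring would bring the hydrogen on C1 within reach of the oxygen. It expected an easy step on both counts, and it guessed a figure for the barrier from them. At the transition state the forecaster expected the carbon-selenium bond to be stretched past its normal tertiary length. The new oxygen-hydrogen bond should be partly made and still incomplete there. The forecaster judged that the hydrogen transfer, the carbon-selenium cleavage and the alkene would all be partway along, and it concluded that the transition state would be central.

Now we open the calculation, and we start with the bond at selenium. Here we meet C5-Se9 measuring 2.07 Å at the reactant end of the path and then C5-Se9 measuring 2.55 Å at the transition state. The forecast of 2.30 Å for C5-Se9 came out 0.25 Å too short.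

We move to the hydrogen on its way across. On the carbon side the optimised structures have H1-C1 measuring 1.10 Å at the reactant end of the path and then H1-C1 measuring 1.28 Å at the transition state. The oxygen side offers H1-O3 measuring 0.97 Å at the product end of the path, and on the way there we pass H1-O3 measuring 1.34 Å at the transition state. The forecast of 1.30 Å for H1-O3 came out 0.04 Å too short, which counts as a hit. Around C1-C5 the calculation records an angle H1-C1-C5-Se9 of -1° at the transition state.

How far has each bond come? For that we need a common yardstick, and the charges are IAO charges and the bond orders are of Wiberg's kind, in the IAO basis, at B3LYP-D3(BJ)/def2-SVP. The hydrogen in transit carries a bond order of 0.53 for H1-C1 at the transition state and a bond order of 0.36 for H1-O3. The bond order of H1-C1 at the transition state, 0.53, is larger than that of C5-Se9, 0.42. The remaining two bonds of the ring stand at a bond order of 1.27 for C1-C5 at the transition state and a bond order of 1.09 for Se9-O3.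

Let us put those on a common scale. H1-O3 stands at 42% of its change in bond order, and H1-C1 stands at 44% of its change in bond order. H1-C1 and H1-O3 are about equally far along at the transition state, and along the path H1-C1 and H1-O3 change together. C5-Se9 stands at 47% of its change in bond order at the transition state. The three forming and breaking bonds have made 44% of their change in bond order on average. The computed structure has a synchronicity of 0.97 at the transition state. Along the path the bonds change in one stage. The blind forecast that the transition state would be central holds: this is a central transition state.

The charges come next, each beside its reactant value. On the selenium we find 1.06 e on Se9 at the reactant end of the path and then 0.70 e on Se9 at the transition state. The oxygen has -0.87 e on O3 at the reactant end of the path and then -0.72 e on O3 at the transition state. The migrating hydrogen has 0.13 e on H1 at the reactant end of the path and then 0.22 e on H1 at the transition state.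

That leaves the energy of the step. The setting, unless another is named: electronic energy, ωB97X-D/def2-TZVP//B3LYP-D3(BJ)/def2-SVP, the gas phase, with a barrier measured from the reactant at its lowest located minimum. Across the whole arrow the calculation has a -0.9 kcal/mol reaction energy in electronic energy between the separate, relaxed molecules of the two sides at ωB97X-D/def2-TZVP//B3LYP-D3(BJ)/def2-SVP in the gas phase. For the climb to the saddle point we write down a barrier that comes to 21.3 kcal/mol in electronic energy above the reactant at its lowest located minimum at ωB97X-D/def2-TZVP//B3LYP-D3(BJ)/def2-SVP in the gas phase. The blind forecast of 19.0 kcal/mol for the barrier in electronic energy above the reactant at its lowest located minimum at ωB97X-D/def2-TZVP//B3LYP-D3(BJ)/def2-SVP in the gas phase came out 2.3 kcal/mol too low.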